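Which bonds are made and broken in the step `Fc1cccc([C:7]([CH:9]=[C:2]=[O:10])=[O:1])c1.C[C:8]#[C:6]C>>C[c:8]1[o:1][c:7](-c2cccc(F)c2)[cH:9][c:2](=[O:10])[c:6]1C`, and where does its barrier stand between two kinds of calculation, within its class and for a next step of that class? O1-C8 and C2-C6 are the two bonds to be made; none of the bonds is broken outright, and the other changes are changes of bond order. As drawn, from left to right, this step is a [4+2] cycloaddition of an alpha-oxoketene with an alkyne to a 4H-pyran-4-one. The alpha-oxoketene `[O:10]=[C:2]=[CH:9][C:7](=[O:1])c1cccc(F)c1` offers a chain of four reacting atoms: O1, C7, C9 and C2. O1 is the ketone oxygen, double-bonded to C7, and C7 also bears a meta-fluorophenyl ring. C9 carries one hydrogen and is double-bonded to C2. C2 is the ketene carbon, double-bonded to O10 as well. The alkyne `C[C:8]#[C:6]C` supplies the two remaining reacting atoms, joined by the triple bond C8-C6, and each of these carbons bears one methyl group. On the oxygen end of the chain, O1 bonds to C8 as the new bond O1-C8 forms. On the ketene end, C2 bonds to C6 as the new bond C2-C6 forms. O1-C7 drops to a single bond. C7-C9 rises to a double bond. C9-C2 drops to a single bond. C8-C6 goes from a triple bond to a double bond. The product `C[c:8]1[o:1][c:7](-c2cccc(F)c2)[cH:9][c:2](=[O:10])[c:6]1C` has a new six-membered ring made of O1, C7, C9, C2, C6 and C8. In it O1 is the ring oxygen between C7 and C8, C7 keeps the meta-fluorophenyl ring, C9 keeps its hydrogen, C8 and C6 keep their methyl groups, and C2 is a ring carbonyl carbon bearing O10. Both barriers are electronic energies in the gas phase, counted from the separated molecules, on geometries from B3LYP-D3(BJ)/def2-SVP. Between M06-2X/def2-TZVP and ωB97M-V/def2-TZVP this step's barrier moves by -1.1 kcal/mol: from 21.8 kcal/mol to 20.7 kcal/mol. Among the 127 steps of its class computed alike the median move is -1.0 kcal/mol; between -1.6 kcal/mol and -0.3 kcal/mol lie eight of ten: this step lies inside that span. A next step of this class computed alike: its barrier at M06-2X/def2-TZVP plus the class's median, give or take 0.7 kcal/mol, is what to expect at ωB97M-V/def2-TZVP: it held in eight of ten or more of these steps. For this step too the sum came within the allowance: 20.8 kcal/mol, 0.1 kcal/mol from its barrier at ωB97M-V/def2-TZVP; taken as it is, the barrier at M06-2X/def2-TZVP misses that at ωB97M-V/def2-TZVP by 1.1 kcal/mol; this step is itself among the 127 steps counted.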